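Note to self, start with what hangs on the reacting atoms in `C[N:2]=[CH2:3].C[N:8](N)[CH2:4]C>>C[N:2]([CH2:3][N:8](C)N)[CH2:4]C`. N2 carries a methyl group and is double-bonded to C3, and C3 is a methylene end with two hydrogens. N8 carries three groups: a methyl group, an amino group and an ethyl group joined through C4. C4 itself carries a methyl group and two hydrogens. Two molecules go in and one comes out, with no atom lost. Its class: steps of two public data sets, computed anew, in which bonds between the same elements form, break and change their order in the same pattern.

The partners, then. `C=NC` is a small imine, the simplest kind with a methyl group on its nitrogen. `C[CH2:4][N:8](C)N` is a hydrazine in which all the carbon groups sit on N8, while the other nitrogen stays a plain amino group with both its hydrogens. That amino group is a bystander as drawn: no bond to it changes, and no bond to hydrogen changes anywhere in the step.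

Now the bonds. N8-C3 forms. C4-N2 forms. C4-N8 breaks. C3-N2 drops to a single bond. At the transition state the reacting atoms N2, C3, N8 and C4 form a ring of four atoms. The ethyl group stays whole throughout, and C4 is the carbon that changes its nitrogen partner.

In the product `C[CH2:4][N:2](C)[CH2:3][N:8](C)N`, N2 has lost its double bond and bears three single bonds: to the methyl group, to the ethyl group through C4, and to C3. C3 is now a methylene link between two nitrogens, and N8 bears C3 in place of the ethyl group, next to its methyl and amino groups.

Geometries from B3LYP-D3(BJ)/def2-SVP; on them electronic energies in the gas phase, barriers from the separated molecules. 73.7 kcal/mol at M06-2X/def2-TZVP, 73.3 kcal/mol at ωB97M-V/def2-TZVP: this step's barrier moves by -0.4 kcal/mol between the two. In its class, 106 steps computed alike, the same change comes to -0.8 kcal/mol in the median and to between -1.7 kcal/mol and 0.0 kcal/mol in eight of ten: this step lies inside that span. The barrier at M06-2X/def2-TZVP with the class's median added came within 0.9 kcal/mol of the barrier at ωB97M-V/def2-TZVP in eight of ten or more of these steps: allow for as much on a next step of the class. This step's own sum, 72.9 kcal/mol, misses its barrier at ωB97M-V/def2-TZVP by 0.4 kcal/mol: within the allowance; without the median added the miss is 0.4 kcal/mol; this step is one of the 106 steps counted.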